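Which bonds change in the step `N#C[C@@H]1C[C@@H:4]1[CH:7]=O>>[H][H].N#C[C@@H]1C[C:4]1=[C:7]=O`, and what barrier does the calculation give for it?

H7-H4 has to be made, C7-H7 and C4-H4 have to be broken, and C7-C4 rises to a double bond. A class means here the same pattern of bonds that form, break or change their order, between the same elements; its members are steps of two public data sets, computed anew.

The reactant `N#C[C@@H]1C[C@@H:4]1[CH:7]=O` is a cyclopropane that carries a formyl group on one ring carbon and a cyano group on a neighbouring ring carbon. The third ring carbon is a methylene. C4 is the ring carbon of the formyl group: it bears H4, the formyl carbon C7 and its two ring neighbours. C7 bears H7, a double bond to oxygen and its single bond to C4. The two hydrogens that leave therefore sit on directly bonded carbons, one on the ring and one on the carbonyl carbon. The ring carbon with the cyano group keeps its own hydrogen and is drawn as a stereocentre on both sides, while C4 is a stereocentre only in the reactant.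

One molecule goes in, and no other partner is drawn. At the saddle point the reacting atoms C7, C4, H4 and H7 form a ring of four atoms. H7 and H4 leave as dihydrogen, `[H][H]`. The other product, `N#C[C@@H]1C[C:4]1=[C:7]=O`, is a ketene on an intact three-membered ring: C4 now bears no hydrogen, and C7 bears nothing but C4 and the oxygen. The cyano group, the methylene and the carbon-oxygen double bond have no bond on the list of changes.

Counted from the minimum at the reactant end of the path: electronic energies, gas phase, geometries from B3LYP-D3(BJ)/def2-SVP throughout.

This step's barrier is 95.7 kcal/mol at M06-2X/def2-TZVP and 94.3 kcal/mol at ωB97M-V/def2-TZVP: it moves by -1.4 kcal/mol. That move has a median of -0.5 kcal/mol in its class (89 steps computed alike) and runs from -2.1 kcal/mol to +0.2 kcal/mol in eight of ten: this step lies inside that span. The class's median move, -0.5 kcal/mol, is small: what counts on a next step of this class computed alike is the allowance: the barrier at M06-2X/def2-TZVP with the median added came within 1.6 kcal/mol of the barrier at ωB97M-V/def2-TZVP in eight of ten or more of these steps. For this step the sum is 95.2 kcal/mol and the barrier at ωB97M-V/def2-TZVP 94.3 kcal/mol: 0.9 kcal/mol apart, within the allowance; taken as it is, the barrier at M06-2X/def2-TZVP misses that at ωB97M-V/def2-TZVP by 1.4 kcal/mol; this step is itself among the 89 steps counted.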